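What is the barrier of this step in two kinds of calculation, where does it stand among the steps of its class, and what does that give for a next step of the class? In `O[CH:9]1[O:6][CH2:1][CH2:4]1>>O[CH:9]=[CH2:4].[O:6]=[CH2:1]` the carbon C9 bears a hydroxyl group and one hydrogen beside its ring bonds to O6 and C4, while C1 and C4 are both methylene carbons and O6 is bonded to C1 and C9 alone. A carbon-carbon bond breaks, a carbon-oxygen bond breaks, a carbon-carbon single bond becomes a double bond and a carbon-oxygen single bond becomes a double bond: this pattern the step shares with the other members of its class, steps that start from one molecule, all from two public data sets, all recomputed alike. For the class it counts which bonds change and which of them share an atom, nothing else in the molecule; no member has more than 9 non-hydrogen atoms. The reactant is an oxetane, a saturated cyclic ether, with its hydroxyl group on the ring carbon next to the oxygen. Going round it, O6 links C9 to C1, and C4 links C1 back to C9. The step opens this ring at two opposite bonds: C1-C4 breaks and C9-O6 breaks. The other two ring bonds become the new double bonds of two separate molecules: C9-C4 rises to a double bond in vinyl alcohol, where C9 bears the hydroxyl group and C4 is now a methylene end, and C1-O6 rises to a double bond in formaldehyde, where O6 is a carbonyl oxygen. At the saddle point the reacting atoms C1, C4, C9 and O6 form a ring of four atoms. Geometries from B3LYP-D3(BJ)/def2-SVP; on them electronic energies in the gas phase, barriers from the minimum at the reactant end of the path. Between B3LYP/def2-SVP and B3LYP-D3(BJ)/def2-SVP this step's barrier moves by -0.5 kcal/mol: from 56.2 kcal/mol to 55.7 kcal/mol. In its class, 99 steps computed alike, the same change comes to -0.5 kcal/mol in the median and to between -0.8 kcal/mol and -0.2 kcal/mol in eight of ten: this step lies inside that span. For a next step of this class computed alike, add the class's median to its barrier at B3LYP/def2-SVP and allow 0.3 kcal/mol either way for the barrier at B3LYP-D3(BJ)/def2-SVP: eight of ten or more of the counted steps lay inside. Taken as it is, this step's barrier at B3LYP/def2-SVP misses the one at B3LYP-D3(BJ)/def2-SVP by 0.5 kcal/mol; the class's median added gives a sum of 55.7 kcal/mol, 0.0 kcal/mol away: within the allowance. This step is itself among the 99 steps counted.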